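`COC(=O)[N-:7]/[N+:6](C)=[N:1]/C.N#CC[CH:8]=[CH2:4]`

A methoxycarbonyl group sits on N7, a methyl group on N6 and a second methyl group on N1 of the azimine `COC(=O)[N-:7]/[N+:6](C)=[N:1]/C`. N7 carries the formal minus charge and N6 the formal plus charge. N6 is joined to N7 by a single bond and to N1 by a double bond. The other partner, `N#CC[CH:8]=[CH2:4]`, is a terminal alkene. C8 bears one hydrogen and a cyanomethyl group, whose cyano group is separated from C8 by one methylene carbon. C4 is a methylene end that carries two hydrogens and nothing else. Written out, the reaction is `COC(=O)[N-:7]/[N+:6](C)=[N:1]/C.N#CC[CH:8]=[CH2:4]>>COC(=O)[N:7]1[N:6](C)[N:1](C)[C@@H:8](CC#N)[CH2:4]1`.

As drawn, from left to right, this step is a 1,3-dipolar cycloaddition of an azimine to an alkene.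

Reading the drawing from left to right, two bonds form, N1-C8 and N7-C4. The new N1-C8 bond joins the nitrogen with the end methyl group to the alkene carbon that holds the cyanomethyl group. The new N7-C4 bond joins the nitrogen with the methoxycarbonyl group to the methylene end. N1-N6 drops to a single bond, and C8-C4 drops to a single bond. Nothing is lost from either partner: every atom of both ends up in the one product, `COC(=O)[N:7]1[N:6](C)[N:1](C)[C@@H:8](CC#N)[CH2:4]1`. That product is a saturated ring of five atoms with three nitrogens in a row, N7, N6 and N1, closed by the two carbons C8 and C4. The formal charges on N7 and N6 are gone from the drawing of the product. Each ring nitrogen keeps the group it came with: the methoxycarbonyl group on N7, and a methyl group on each of N6 and N1. C8 now has four different neighbours, namely hydrogen, the cyanomethyl group, N1 and C4, and the drawing gives it one configuration. C4 keeps its two hydrogens and sits between C8 and N7. At the saddle point the reacting atoms N1, N6, N7, C4 and C8 form a ring of five atoms, and its shape is exo.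

How far a bond has come means the share that it has made of its change in Wiberg bond order between the path's two ends; energies are electronic, at B3LYP-D3(BJ)/def2-SVP, in the gas phase, counted from the complex of the two partners. 13.1 kcal/mol up to the saddle point, -29.8 kcal/mol from end to end of the path. The saddle point in numbers: N1-C8 2.17 Å (bond order 0.37) and N7-C4 2.10 Å (bond order 0.38). At the saddle point the two forming bonds have come 38% of their way on the mean; its class, 45 steps computed alike, has a median of 39%, with eight of ten from 35% to 41%: this step lies inside that span. Up to a reaction energy of -26.9 kcal/mol, their median, these steps make up the more downhill half, with saddle points at a median of 38%; the other half at 40%: in this class the bonds have come less far at the saddle points of the more downhill steps; this step is of the more downhill half. Its class beside two others computed alike, in the order of their median reaction energies; each gives that median and the median of how far the bonds have come at the saddle points: an addition of a singlet carbene to an alkyne (a cyclopropene forms), 45 steps: -66.8 kcal/mol, 26%; this step's class, 45 steps: -26.9 kcal/mol, 39%; a Nazarov cyclisation, 34 steps: -2.8 kcal/mol, 45%. On a next step of this step's class allow for 4 points to either side of the class's median: eight of ten or more of its steps lie within that; less far the more downhill that next step is.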